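`CCn1cc(COc2ccccc2[CH:3]=[O:5])nn1.[IrH+:7]<-1<-2<-3<-4<-5(<-[cH]6[cH]4[cH]3[cH-]2[cH]16)[N:6](S(c1ccc(cc1)C)(=O)=O)CC[NH2:4]5`

I start with the organic partner. It is an aldehyde: C3 is double-bonded to O5, carries one hydrogen of its own, and is bound to a benzene ring. On the neighbouring ring carbon an ether oxygen leads through a methylene group to a triazole ring, and that ring carries an ethyl group. The other molecule holds Ir7. I write the whole step down.

`CCn1cc(COc2ccccc2[CH:3]=[O:5])nn1.[IrH+:7]<-1<-2<-3<-4<-5(<-[cH]6[cH]4[cH]3[cH-]2[cH]16)[N:6](S(c1ccc(cc1)C)(=O)=O)CC[NH2:4]5>>CCn1cc(COc2ccccc2[CH2:3][OH:5])nn1.[Ir+:7]1<-2<-3<-4<-5(<-[cH]6[cH]2[cH]3[cH]5[cH-]46)[NH:4]CC[N:6]1S(=O)(c1ccc(C)cc1)=O`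

What happens here is the reduction of a carbonyl group by an iridium hydride and the amine bound beside it. I compare both sides of the drawing, label by label. As the drawing has it, C3-H7 and O5-H4 form while Ir7-H7 and N4-H4 break. The source of the structures and energies is OrbMol v2, a neural network potential.

Now I look at the metal. H7 sits on Ir7, and Ir7 is also bonded to N4 and N6. A two-carbon chain links N4 and N6. N4 carries H4 and a second hydrogen, and that second hydrogen stays on N4 at the end. N6 carries no hydrogen in the drawing. The ligands on Ir7 at the start include cyclopentadienyl and a tosylated ethylenediamine. An arrow marks a ligand atom that lends electrons to the metal, and neighbouring carbons with arrows are held side-on as one unit. The charges drawn on the metal and on its ring cancel, and the complex is neutral. On the organic side, the ether, the triazole and the ethyl group stay as drawn, and the aldehyde ends as a primary alcohol.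

The drawing leaves me with questions. Do the partners stay in contact at both ends? At the start and at the end the two drawn molecules lie together as a single complex. How do they sit against each other? In the arrangement computed, the aromatic ring on C3 faces the ring ligand of Ir7. Do the two hydrogens travel in step, or does one lead? The hydride still bridges metal and carbon at the transition state, nearer to carbon, while the proton is on the move.

I follow the carbonyl group first. O5-C3 is 1.22 Å in the starting form, 1.32 Å at the top of the barrier and 1.41 Å in the final form. Then I follow the hydride. Ir7-H7 goes from 1.58 Å in the starting form to 1.89 Å at the top of the barrier. C3-H7 is 1.23 Å at the top of the barrier and 1.09 Å in the final form. The angle Ir7-H7-C3 measures 146° at the top of the barrier. Then I follow the proton. N4-H4 is 1.02 Å in the starting form and 1.21 Å at the top of the barrier. In the final form O5-H4 reads 0.97 Å. At the top of the barrier the angle N4-H4-O5 comes to 167°. The saddle-point length of O5-H4 is left out, as the method fixes it less well. I finish the shape with the nitrogens on the metal. Ir7-N4 is 2.14 Å in the starting form, 2.08 Å at the top of the barrier and 1.96 Å in the final form. Ir7-N6 is 2.10 Å in the starting form, 2.06 Å at the top of the barrier and 2.01 Å in the final form.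

I turn to the energies. OrbMol v2 was fitted to ωB97M-V/def2-TZVPD; a small network trained at that level on like steps corrected the electronic energies. Zero-point energy is left out of the electronic energies, while a hydrogen moves in this step. The zero is the first minimum, in gas-phase electronic energy. I read a 19.9 kcal/mol barrier. Just one starting conformer and arrangement of the partners was followed. The step ends 4.8 kcal/mol above its start. That leaves a barrier of 15.1 kcal/mol for the way back.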